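Groups at the reacting atoms first, read straight off the drawing: `C[N+:8](C)([O-:4])[CH2:1]/[CH:5]=[CH:6]/c1cccc(Cl)c1>>C[N:8](C)[O:4][C@H:6](c1cccc(Cl)c1)[CH:5]=[CH2:1]`. As drawn, from left to right, this step is a [2,3]-Meisenheimer rearrangement of an allylic amine oxide.

Left side, the amine oxide: N8 bears a formal positive charge and carries two methyl groups, O4 with its formal negative charge, and C1. C1 is a methylene carbon, the saturated end of the allyl chain. C5 and C6 are the two alkene carbons, and the double bond between them is drawn trans. C6 bears the aryl ring, a phenyl with chlorine meta to the point of attachment. Right side, the product: a neutral hydroxylamine ether with no formal charges anywhere, an isomer of the molecule on the left. C6-O4 is the new bond, joining the oxide oxygen to the benzylic carbon. C1-N8 breaks, and the chain comes off nitrogen at its methylene end. C5-C1 rises to a double bond and C6-C5 drops to a single bond, with C1 now the methylene end of a terminal vinyl group. C6 is a saturated carbon on the product side, and the drawing gives it a defined configuration, a stereocentre that has no counterpart on the left.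

The class is one in which one molecule becomes another; both reaction energies are differences between the reactant and the product, each at its lowest located minimum, product side less reactant side; geometries, harmonic frequencies and energies are all computed at B3LYP-D3(BJ)/def2-SVP in the gas phase. In electronic energy the reaction energy is -12.5 kcal/mol, with zero-point energy -13.5 kcal/mol: this step's correction comes to -1.0 kcal/mol. Every vibration keeps some energy even at absolute zero, its zero-point energy; the number of molecules stays the same, so no free motion is traded for vibration: the correction comes from vibrations that have grown stiffer or softer. Over all 14,077 computed steps in which one molecule becomes another, whatever their class, none larger than 26 non-hydrogen atoms, around a median of 0.0 kcal/mol, four in five of the corrections lie from -0.9 kcal/mol to +1.8 kcal/mol; a step of an unknown class can go by its electronic reaction energy alone, give or take 1.8 kcal/mol. The 33 steps counted for this class have their median correction at -0.7 kcal/mol, and four in five of the corrections lie between -1.0 kcal/mol and -0.1 kcal/mol; the step told here stands at the lower end of that range. Knowing the class sharpens the estimate: take 0.7 kcal/mol off the electronic reaction energy of a further step to reach the one with zero-point energy, margin 0.6 kcal/mol (how far that range reaches from its median); both margins are on the correction between the two kinds of energy, neither on the level's own error. Worked on this step, the rule by the count of molecules keeps -12.5 kcal/mol; computed: -13.5 kcal/mol; 1.0 kcal/mol apart, inside the count's margin of 1.8 kcal/mol. By the class's rule the estimate is -12.5 kcal/mol less 0.7 kcal/mol, or -13.2 kcal/mol: a gap of 0.3 kcal/mol to the computed -13.5 kcal/mol, inside that rule's margin of 0.6 kcal/mol; here the class's rule comes nearer.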